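Which bonds change in `C=[C:6]([N:5]=[C:9]=N)[C:2](=O)O>>[H]/N=[C:9](/[N:5]=[C:6]=C)[C:2](=O)O`, and what sits at the reacting atoms?

C2-C9 has to be made and C2-C6 has to be broken. A class means here the same pattern of bonds that form, break or change their order, between the same elements; its members are steps of two public data sets, computed anew.

Both sides are one molecule built from the same atoms, so the step is a rearrangement, and every atom is drawn without a formal charge. The reactant has no ring. C6 is an alkene carbon: it carries a terminal methylene group through a double bond, and it has single bonds to N5 and to C2. C2 is the carbon of a carboxylic acid group and bears a carbonyl oxygen and a hydroxyl oxygen. N5 is the inner nitrogen of a carbodiimide unit and bears no hydrogen. A double bond joins it to C9, and C9 has a second double bond to a terminal nitrogen, which bears one hydrogen. C9 starts with only these two nitrogens as neighbours.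

The acid group is the unit that moves: it leaves C6 and arrives at C9, across N5, and it keeps both of its oxygens. No hydrogen changes its atom. Two further bonds change their order: C6-N5 rises to a double bond and N5-C9 drops to a single bond. The reacting atoms C2, C6, N5 and C9 form a ring of four atoms at the saddle point. What is new in the product is at the two ends of that shift: C9 now bears the acid group beside its two nitrogens, and C6, now free of the acid group, has two double bonds, one to N5 and one to the methylene carbon.

Barriers from the minimum at the reactant end of the path, in electronic energy, in the gas phase, on geometries optimised at B3LYP-D3(BJ)/def2-SVP. This step's barrier is 90.6 kcal/mol at B3LYP/def2-SVP and 90.0 kcal/mol at B3LYP-D3(BJ)/def2-SVP: it moves by -0.6 kcal/mol. Of its class 135 steps are computed alike: for them that move has a median of -0.6 kcal/mol, and eight of ten lie between -1.4 kcal/mol and +0.3 kcal/mol: this step lies inside that span. A next step of this class computed alike: its barrier at B3LYP/def2-SVP plus the class's median, give or take 0.9 kcal/mol, is what to expect at B3LYP-D3(BJ)/def2-SVP: it held in eight of ten or more of these steps. On this step itself 90.6 kcal/mol with the median added gives 90.0 kcal/mol, 0.0 kcal/mol from the 90.0 kcal/mol at B3LYP-D3(BJ)/def2-SVP: within that allowance; without the median added the miss is 0.6 kcal/mol; this step is one of the 135 steps counted.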